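Notes to self on this one. All four paths start from the same two molecules, the chlorinated ring diene `Cl[C:3]1=[CH:6]C[CH:4]=[CH:7]1` and the imine `C/[N:2]=[CH:8]/C1CC1`. The diene ring has five atoms: C3 carries the chlorine, C3 and C7 are the inner carbons, C6 and C4 are the two ends, and a ring methylene links those ends. In the imine, N2 carries the methyl group and is double-bonded to C8, which carries the cyclopropyl group. On every path two new bonds form, one to C8 and one to N2, and the reacting atoms make a ring of six at the transition state. C3-C7 rises to a double bond, while C3-C6, C4-C7 and C8-N2 each drop to a single bond. One of the four as drawn, exo meta: `Cl[C:3]1=[CH:6]C[CH:4]=[CH:7]1.C/[N:2]=[CH:8]/C1CC1>>C[N:2]1[C@H:4]2C[C@H:6]([C:3](Cl)=[CH:7]2)[C@H:8]1C1CC1`.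

The paths part on two counts. One is the pairing of the atoms: on the meta paths C6-C8 and C4-N2 form, on the para paths C4-C8 and C6-N2 form. The other is the name: each pairing comes in an exo and an endo form, named for the cyclopropyl group. For bond progress below, bond orders are Wiberg bond orders in the IAO basis, at B3LYP-D3(BJ)/def2-SVP. Open questions: how far has each new bond come at each transition state, what barrier does each path show, and what goes along with those barriers?

Start with exo meta. The saddle point shows lengths of 2.11 Å for C6-C8 and 2.08 Å for C4-N2 at the transition state of the exo meta path. In bond order, C6-C8 has covered 46% of the way to its product bond order, and C4-N2 has covered 43% of the way to its product bond order.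

Endo para next, on the other pairing. The saddle point shows lengths of 2.15 Å for C4-C8 and 2.03 Å for C6-N2 at the transition state of the endo para path. In bond order, C4-C8 has covered 45% of the way to its product bond order, and C6-N2 has covered 46% of the way to its product bond order.

Then endo meta, back on the C6-C8 pairing. Here the saddle point shows lengths of 2.13 Å for C6-C8 and 2.06 Å for C4-N2 at the transition state of the endo meta path. In bond order, C6-C8 has covered 46% of the way to its product bond order, and C4-N2 has covered 45% of the way to its product bond order.

Exo para remains. Its saddle point shows lengths of 2.14 Å for C4-C8 and 2.05 Å for C6-N2 at the transition state of the exo para path. In bond order, C4-C8 has covered 45% of the way to its product bond order, and C6-N2 has covered 45% of the way to its product bond order.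

Now the energies: the level is ωB97M-V/def2-TZVP//B3LYP-D3(BJ)/def2-SVP in the gas phase, the energies are given in electronic energy and a barrier is counted from the separated molecules, unless something else is named. Side by side, the calculation has the four paths in rising order of the barrier in electronic energy above the separated molecules at ωB97M-V/def2-TZVP//B3LYP-D3(BJ)/def2-SVP in the gas phase: the exo meta path, 24.1 kcal/mol; the exo para path, 25.2 kcal/mol; the endo meta path, 27.1 kcal/mol; the endo para path, 28.5 kcal/mol. On the pairing question, the exo meta path is favoured over the exo para path, of the paths computed. In numbers, the barrier in electronic energy above the separated molecules at ωB97M-V/def2-TZVP//B3LYP-D3(BJ)/def2-SVP in the gas phase of the exo para path lies 1.1 kcal/mol above that of the exo meta path.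

What do the transition states themselves say? As for position along the path, the transition state is central in all four paths. Is one new bond out in front anywhere? Path by path, C6-C8 and C4-N2 are about equally far along at the transition state of the exo meta path, and C6-N2 and C4-C8 are about equally far along at the transition state of the endo para path. For the remaining pair, at the transition state of the endo meta path, C6-C8 and C4-N2 are about equally far along, and at the transition state of the exo para path, C4-C8 and C6-N2 are about equally far along.

On the product side, in rising order of the reaction energy in electronic energy between the separate, relaxed molecules of the two sides at ωB97M-V/def2-TZVP//B3LYP-D3(BJ)/def2-SVP in the gas phase: the exo para path, -18.0 kcal/mol, and the exo meta path, -17.7 kcal/mol, about the same; the endo meta path, -16.2 kcal/mol, and the endo para path, -16.1 kcal/mol, about the same. Does the reaction energy go along with the barrier here? Among the four paths, in every pair that differs in both, the lower barrier in electronic energy above the separated molecules at ωB97M-V/def2-TZVP//B3LYP-D3(BJ)/def2-SVP in the gas phase goes with the lower reaction energy between the separate, relaxed molecules of the two sides; in two further pairs the barrier differs though the reaction energy does not.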